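`N[C:8](N/[C:5](N)=[CH:3]/O)=[O:9]`

Amino groups stand on C8 and C5, a hydroxyl group stands on C3, and C8 carries O9 as a carbonyl oxygen: `N[C:8](N/[C:5](N)=[CH:3]/O)=[O:9]>>N[C@:8]12N[C@@:5]1(N)[C@@H:3](O)[O:9]2`. Sorted by what happens to the bonds, this step stands with steps that start from one molecule, from a public data set, recomputed alike, in which likewise a carbon-carbon bond forms, a carbon-oxygen bond forms, a carbon-carbon double bond becomes a single bond and a carbon-oxygen double bond becomes a single bond. The class takes in which changing bonds share an atom and leaves out all else in a structure; in size the members go up to 9 non-hydrogen atoms.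

What is the reactant? It is one open chain with a urea unit at one end. C8 is the carbonyl carbon of that unit, double-bonded to O9. A nitrogen bearing one hydrogen links C8 to C5. C5 is an alkene carbon, double-bonded to C3, and C3 bears one hydrogen beside its hydroxyl group.

Which bonds change? Two bonds form. The new bond C8-C5 joins the carbonyl carbon to the alkene carbon, and the new bond C3-O9 joins the hydroxyl-bearing carbon to the carbonyl oxygen. C5-C3 drops to a single bond, and C8-O9 drops to a single bond.

What is new in the product? A three-membered ring of C8, C5 and the linking nitrogen shares the new bond C8-C5 with a four-membered ring of C8, C5, C3 and O9. C8 now bears O9 by a single bond beside its amino group, and C3, with its hydroxyl group and hydrogen, bears O9 as well.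

Geometries from B3LYP-D3(BJ)/def2-SVP; on them electronic energies in the gas phase, barriers from the minimum at the reactant end of the path.

This step's barrier is 94.9 kcal/mol at B3LYP-D3(BJ)/def2-SVP and 93.3 kcal/mol at ωB97M-V/def2-TZVP: it moves by -1.6 kcal/mol. The class's own record, 118 steps computed alike: a median move of -2.7 kcal/mol, eight of ten from -4.7 kcal/mol to -1.2 kcal/mol: this step lies inside that span. For a next step of this class computed alike, add the class's median to its barrier at B3LYP-D3(BJ)/def2-SVP and allow 2.0 kcal/mol either way for the barrier at ωB97M-V/def2-TZVP: it held in eight of ten or more of these steps. Taken as it is, this step's barrier at B3LYP-D3(BJ)/def2-SVP misses the one at ωB97M-V/def2-TZVP by 1.6 kcal/mol; once the median is added the distance is 1.1 kcal/mol (the sum: 92.2 kcal/mol): within the allowance. This step is itself among the 118 steps counted.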